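The ketone `[CH2:1]=[CH:6][C:3](=[O:5])C(F)(F)F` carries a trifluoromethyl group on its carbonyl carbon C3, with the oxygen O5 on one side and the vinyl carbons C6 and C1 on the other. The alkene `[CH2:9]=[C:7](C)c1c(F)c(F)c(F)c(F)c1F` has a methylene end, C9, and a second end, C7, which bears a methyl group and a pentafluorophenyl ring.

The step as drawn is `FC(F)(F)[C:3]([CH:6]=[CH2:1])=[O:5].C[C:7](c1c(F)c(F)c(F)c(F)c1F)=[CH2:9]>>C[C@:7]1(c2c(F)c(F)c(F)c(F)c2F)[CH2:1][CH:6]=[C:3](C(F)(F)F)[O:5][CH2:9]1`.

As drawn, from left to right, this step is a hetero-Diels-Alder reaction of a heterodiene with an alkene.

Two bonds form, C1-C7 and O5-C9, and they close a six-membered ring through O5, C3, C6, C1, C7 and C9. In the drawing, C6-C3 rises to a double bond, while C3-O5, C1-C6 and C7-C9 each drop to a single bond.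

What should happen along the way? The forecaster reasoned that the trifluoromethyl group would make C1 the most electrophilic site. It judged that pairing C1 with C7, the end bearing the methyl group and the aryl ring, would be the less natural choice, and that the electron-poor ring would weaken the alkene as a donor. The forecaster expected both features to push the barrier up. It expected C1-C7 to change first because orbital overlap would be strongest there, and it expected O5-C9 to close late. The forecaster concluded that the path would run in two stages and that the transition state would be central.

For all that comes next, the level is B3LYP-D3(BJ)/def2-SVP in the gas phase, the energies are given in electronic energy and a barrier is counted from the complex of the two partners, unless something else is named. The charges are IAO charges and the bond orders are of Wiberg's kind, in the IAO basis.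

What separates C1 from C7 and O5 from C9 on the climb? At 23% of the stretch of the path in which the bonds change, the electronic energy at B3LYP-D3(BJ)/def2-SVP in the gas phase is 20.3 kcal/mol above the complex of the two partners, with C1-C7 at 2.53 Å (bond order 0.11), O5-C9 at 2.26 Å (0.12).

Where does the transition state lie? The transition state lies at 52% of the stretch of the path in which the bonds change. The same atom pairs stand as follows: at 52% of the stretch of the path in which the bonds change, the electronic energy at B3LYP-D3(BJ)/def2-SVP in the gas phase is 28.1 kcal/mol above the complex of the two partners, with C1-C7 at 2.18 Å (bond order 0.41), O5-C9 at 1.99 Å (0.40). As to its position, the blind forecast that the transition state would be central holds: the two forming bonds have made 42% of their change in bond order at the transition state, on average: by that measure (under 40% early, over 60% late) it is central; where it lies on the way, in per cent of the stretch, is another measure.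

How high is this point? The calculation gives a 33.6 kcal/mol barrier above the complex of the two partners, in electronic energy at ωB97M-V/def2-TZVP//B3LYP-D3(BJ)/def2-SVP in the gas phase, and beside that stands a 28.1 kcal/mol barrier above the complex of the two partners, in electronic energy at B3LYP-D3(BJ)/def2-SVP in the gas phase. On the height, the blind forecast of 25.0 kcal/mol for the barrier in electronic energy above the complex of the two partners at B3LYP-D3(BJ)/def2-SVP in the gas phase came out 3.1 kcal/mol too low.

Do C1-C7 and O5-C9 change together or one after the other? The blind forecast that C1-C7 would change before O5-C9 along the path does not hold: along the path O5-C9 and C1-C7 change together. At the transition state, O5-C9 and C1-C7 are about equally far along. Bond by bond, C1-C7 is half changed at 57% of the stretch of the path in which the bonds change, and O5-C9 is half changed at 57% of that stretch.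

How many stages does the path have? The blind forecast that the path would run in two stages does not hold: the path runs in one stage.

From the point at 52% of the stretch of the path in which the bonds change, the energy has 48.0 kcal/mol yet to fall to the minimum at the product end of the path. The step has a reaction energy of -19.9 kcal/mol between the minima at the two ends of the path, in electronic energy at B3LYP-D3(BJ)/def2-SVP in the gas phase.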